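`C(C(c1c(cc(c(=O)c([c:2]1)OC[CH:4]=[CH2:5])O)C)=O)CCCCCC`

Two bonds carry this case, C4-C2 and C5-C4, in the step `C(C(c1c(cc(c(=O)c([c:2]1)OC[CH:4]=[CH2:5])O)C)=O)CCCCCC>>c1c(C)c(C(CCCCCCC)=O)[c:2]2c(OC[C@@H:4]2[CH2:5])c(c1O)=O`. C4-C2 forms between the ring carbon C2, which bears no hydrogen in the reactant and is drawn as the radical centre, and the inner alkene carbon C4. C5-C4 becomes single. The drawn structures show no bond breaking. The step is a closure of a five-membered ring by an aryl radical on an allyl group.

Which groups flank the reacting atoms? On one side of C2 stands the ring carbon bearing the ketone side chain; on the other stands the ring carbon bearing the ether oxygen of the allyl group. That oxygen reaches C4 through a methylene group. In the product, C5 lies outside the new ring as a methylene radical.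

Two questions arise for the transition state. How close are C4 and C2 there, and how much has the alkene bond stretched? The calculation yields C4-C2 of length 2.39 Å at the transition state, beside a C5-C4 distance of 1.34 Å in the transition structure. For the alkene bond, the comparison is C5-C4 measuring 1.32 Å in the path's first minimum. The ring-closed structure shows C4-C2 measuring 1.54 Å at the product end of the path and C5-C4 measuring 1.49 Å at the path's product end.

How high is the climb to this geometry? The energies need a convention: counting starts at the minimum at the start of the path, in gas-phase electronic energy. The origin of coordinates and energies is OrbMol v2, a neural network potential. The calculation gives the step a barrier of 1.8 kcal/mol. Where does the step finish? The computed balance is a -29.6 kcal/mol reaction energy, between the minima at either end. The barrier belongs to one initial conformer. The potential was trained to match ωB97M-V/def2-TZVPD.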